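`C[C@@H:7]([CH:5]=[CH2:2])[S:9][C:3]#[N:4]`

The bond to be made is N4-C2 and the bond to be broken is S9-C7, in this reaction: `C[C@@H:7]([CH:5]=[CH2:2])[S:9][C:3]#[N:4]>>C/[CH:7]=[CH:5]/[CH2:2][N:4]=[C:3]=[S:9]`. As drawn, from left to right, this step is a [3,3]-sigmatropic rearrangement of an allylic cyanate or thiocyanate to an isocyanate or isothiocyanate.

What is the starting molecule? It is an open chain of four carbons with a thiocyanate group on its second carbon. C2 is the methylene end of a terminal alkene and is joined by a double bond to C5, which carries one hydrogen. C5 is joined by a single bond to C7. C7 is a stereocentre and bears a hydrogen, a methyl group, C5 and S9. S9 is joined by a single bond to C3, and C3 is joined by a triple bond to N4, the terminal atom of the cyano group.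

Which atoms take part? Read along the connections, C2, C5, C7, S9, C3 and N4 make up one unbranched run of six atoms, with C2 and N4 at its two ends. At the saddle point these six reacting atoms form a ring. The methyl group on C7 stands outside that ring.

What becomes of the bonds in between? C3-S9 rises to a double bond, and N4-C3 drops from a triple to a double bond. C7-C5 rises to a double bond, and C5-C2 drops to a single bond.

What is new in the product? C2 now bears N4, and the isothiocyanate group ends in S9, which is bound to C3 alone. C7 keeps its methyl group and its hydrogen, and its new alkene is drawn trans. The stereocentre at C7 is gone.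

Electronic energies in the gas phase, barriers from the reactant at its lowest located minimum; both levels on geometries from B3LYP-D3(BJ)/def2-SVP. Between B3LYP-D3(BJ)/def2-SVP and ωB97M-V/def2-TZVP this step's barrier moves by +8.4 kcal/mol: from 16.5 kcal/mol to 24.9 kcal/mol. Among the 165 steps of its class computed alike the median move is +5.1 kcal/mol; between +4.1 kcal/mol and +6.9 kcal/mol lie eight of ten: this step lies over the upper end of that span. For a next step of this class computed alike: add the class's median to the barrier at B3LYP-D3(BJ)/def2-SVP and allow for 1.8 kcal/mol: so near the sum came to the barrier at ωB97M-V/def2-TZVP in eight of ten or more of these steps. Held against this step: the sum, 21.6 kcal/mol, lies 3.3 kcal/mol from the barrier at ωB97M-V/def2-TZVP, 24.9 kcal/mol: outside the allowance.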